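On seeing `F/C=[C:7](/[NH2+:6]c1ccc(Cl)cc1)[O-:1].[OH2:3]>>F/C=[C:7](/[NH:6]c1ccc(Cl)cc1)[OH:1].[OH2:3]`, the forecaster pictured one water molecule bridging N6 and O1. As drawn, from left to right, this step is a proton transfer step of an addition of a nitrogen nucleophile to a heterocumulene (the proton moves in the zwitterion over one relay molecule). Partner A is `[O-:1]/[C:7](=C\F)[NH2+:6]c1ccc(Cl)cc1`, which bears O1, H6, N6 and C7, and partner B is `[OH2:3]`, which bears O3 and H3.

Let us stay with the drawing for a moment. On the left, N6 carries H6, a second hydrogen, the para-chlorophenyl ring and C7, and it bears the formal positive charge. C7 also carries O1, which bears the formal negative charge, and C7 is double-bonded to the carbon that holds the fluorine. N6 and O1 are both joined to C7, so the two heteroatoms stand one atom apart on the board. The water brings O3, H3 and one further hydrogen. On the right, both formal charges are gone: O1 carries the former H3, N6 keeps one hydrogen, and the former H6 stands on O3. Two bonds form, H6-O3 and O1-H3, and two break, H6-N6 and O3-H3.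

The forecaster reasoned that the chlorinated ring would make N6 a strong proton donor. It reasoned that the fluorine would make O1 a somewhat weaker base, yet it expected the loss of both charges to carry the step downhill. From that downhill character the forecaster concluded that the transition state would be central. It expected H6-N6 to be stretched only moderately at that point, and it expected H6-O3 to stay appreciably longer than a finished bond. The forecaster argued that the free-energy cost would come chiefly from bringing the water into place and freezing its rotations. It concluded that the barrier would be set by that cost.

Now we turn to the computed path and follow H6. Where does this proton stand at the top of the climb? The path opens with an H6-N6 distance of 1.04 Å at the reactant end of the path. Next comes an H6-N6 distance of 1.30 Å at the transition state. The forecast of 1.18 Å for H6-N6 came out 0.12 Å too short. The oxygen O3 is the next atom to ask about. The optimised saddle point has an H6-O3 distance of 1.22 Å. The forecast of 1.34 Å for H6-O3 came out 0.12 Å too long. The finished water molecule has an H6-O3 distance of 0.97 Å at the product end of the path.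

The other proton, H3, has to travel from O3 to O1. Its path opens with an O3-H3 distance of 0.99 Å at the reactant end of the path. The saddle point has an O3-H3 distance of 1.12 Å at the transition state and an O1-H3 distance of 1.33 Å. The new bond to O1 settles at an O1-H3 distance of 0.99 Å at the product end of the path. Comparing the two forming contacts, O1-H3 at the transition state, 1.33 Å, is longer than H6-O3, 1.22 Å.

By bond order is meant the Wiberg bond order in the IAO basis, by charge the IAO charge, at B3LYP-D3(BJ)/ma-def2-SVP (with p functions on hydrogen). Around H6 the saddle point carries a bond order of 0.44 for H6-N6 at the transition state and a bond order of 0.44 for H6-O3. Around H3 it carries a bond order of 0.53 for O3-H3 and a bond order of 0.34 for O1-H3. The bond between C7 and O1 is drawn single on both sides, and the saddle point gives it a bond order of 1.25 for O1-C7. How far has each bond come? Starting with H6, H6-N6 has made 45% of its change in bond order, and H6-O3 has made 47% of its change in bond order. At the transition state, H6-O3 and H6-N6 are about equally far along. On the H3 side, O3-H3 has made 37% of its change in bond order at the transition state, and O1-H3 has made 38% of its change in bond order. At the transition state, O1-H3 and O3-H3 are about equally far along. The four forming and breaking bonds have made 42% of their change in bond order on average at the transition state. The blind forecast that the transition state would be central holds: this is a central transition state. The path runs in one stage, and along the path H6-N6 and O3-H3 change together.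

Where is the charge going? On the nitrogen we read -0.22 e on N6 at the reactant end of the path and then -0.29 e on N6 at the transition state. On the water oxygen we read -0.74 e on O3 at the reactant end of the path and then -0.65 e on O3 at the transition state. Between the two molecules, partner A has taken up 0.08 e of charge at the transition state, and partner B has given up 0.08 e of charge at the transition state.

What remains is the height of the climb, and for that we fix the terms: barriers are counted from the separated molecules; unless something else is named they are given in free energy (low modes after Grimme, 1 M), in a conductor-like polarizable continuum model of water, at ωB97M-V/def2-TZVP//B3LYP-D3(BJ)/ma-def2-SVP (with p functions on hydrogen); the geometries were optimised in that medium too. What does it cost to bend the two molecules into shape? Partner A costs 24.5 kcal/mol of electronic energy to distort partner A into its transition-state shape at B3LYP-D3(BJ)/ma-def2-SVP (with p functions on hydrogen) in a conductor-like polarizable continuum model of water. Partner B costs 10.9 kcal/mol of electronic energy to distort partner B into its transition-state shape at B3LYP-D3(BJ)/ma-def2-SVP (with p functions on hydrogen) in a conductor-like polarizable continuum model of water. Set against these comes an electronic interaction energy of -34.8 kcal/mol between the two distorted partners at the transition state at B3LYP-D3(BJ)/ma-def2-SVP (with p functions on hydrogen) in a conductor-like polarizable continuum model of water. Across the arrow on our board the calculation finds a reaction energy of -13.7 kcal/mol in free energy (low modes after Grimme, 1 M) between the separate, relaxed molecules of the two sides at ωB97M-V/def2-TZVP//B3LYP-D3(BJ)/ma-def2-SVP (with p functions on hydrogen) in a conductor-like polarizable continuum model of water. How high is the climb, then? The computed path has an 8.1 kcal/mol barrier in free energy (low modes after Grimme, 1 M) above the separated molecules at ωB97M-V/def2-TZVP//B3LYP-D3(BJ)/ma-def2-SVP (with p functions on hydrogen) in a conductor-like polarizable continuum model of water. The blind forecast of 8.0 kcal/mol for the barrier in free energy (low modes after Grimme, 1 M) above the separated molecules at ωB97M-V/def2-TZVP//B3LYP-D3(BJ)/ma-def2-SVP (with p functions on hydrogen) in a conductor-like polarizable continuum model of water came out 0.1 kcal/mol too low, which counts as a hit.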